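I begin with the ring of five atoms in which the bonds change, and I write the step out: `Fc1c(F)c(F)c([N:4]=[N+:7]=[N-:3])c(F)c1F.O=C[CH:2]=[CH2:6]>>O=C[C@H:2]1[N:4](c2c(F)c(F)c(F)c(F)c2F)[N:7]=[N:3][CH2:6]1`. Three of the five, N4, N7 and N3, are the azide chain. N4 carries the ring with five fluorines. The other two, C2 and C6, are the double bond, and C2 carries the carbonyl group, which stays outside the new ring.

The step drawn here, read from left to right, is a 1,3-dipolar cycloaddition of an azide to an alkene.

I read the bonds off the drawing. N4-C2 forms. N3-C6 forms. C2-C6 drops to a single bond, and N4-N7 drops to a single bond. The saddle point I take is the s-trans one: the carbonyl oxygen lies on the side of its bond to C2 away from the double bond C2-C6.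

One saddle point, then. What number do I call its barrier? How far does that number move with the kind of energy? How far with the level? And what does a solvent model do to it?

I fix my convention now: unless something else is named, an energy here is an electronic energy at ωB97M-V/def2-TZVP on geometries from B3LYP-D3(BJ)/def2-SVP in the gas phase and a barrier is counted from the separated molecules. On that footing the saddle point stands at a barrier of 16.3 kcal/mol above the separated molecules, in electronic energy at ωB97M-V/def2-TZVP//B3LYP-D3(BJ)/def2-SVP in the gas phase.

I go through the kinds of energy one at a time. The vibrational zero comes next, and I note a barrier of 17.8 kcal/mol above the separated molecules, in electronic energy with zero-point energy at ωB97M-V/def2-TZVP//B3LYP-D3(BJ)/def2-SVP in the gas phase.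

The enthalpy of activation is the difference in enthalpy between the saddle point and the separated molecules. For this step I write down a barrier of 17.0 kcal/mol above the separated molecules, in enthalpy at ωB97M-V/def2-TZVP//B3LYP-D3(BJ)/def2-SVP in the gas phase.

I turn to free energy, harmonic modes to begin with. The calculation arrives at a barrier of 30.7 kcal/mol above the separated molecules, in free energy (harmonic, 1 atm) at ωB97M-V/def2-TZVP//B3LYP-D3(BJ)/def2-SVP in the gas phase. I treat the low modes differently and get a barrier of 31.5 kcal/mol above the separated molecules, in free energy (low modes after Grimme, 1 atm) at ωB97M-V/def2-TZVP//B3LYP-D3(BJ)/def2-SVP in the gas phase.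

The standard state is the last switch in this row. With harmonic modes I have a barrier of 28.8 kcal/mol above the separated molecules, in free energy (harmonic, 1 M) at ωB97M-V/def2-TZVP//B3LYP-D3(BJ)/def2-SVP in the gas phase. With the other treatment of the low modes I have a barrier of 29.6 kcal/mol above the separated molecules, in free energy (low modes after Grimme, 1 M) at ωB97M-V/def2-TZVP//B3LYP-D3(BJ)/def2-SVP in the gas phase.

That settles the kinds of energy. I go back to the bare electronic energy, keep the structures fixed and change the level alone. One set of structures, the saddle point and the minima on both sides as optimised at B3LYP-D3(BJ)/def2-SVP, gives a barrier in electronic energy above the separated molecules in the gas phase of 9.7 kcal/mol at B3LYP-D3(BJ)/def2-SVP, 14.1 kcal/mol at B3LYP-D3(BJ)/def2-TZVP, 12.9 kcal/mol at PBE0-D3(BJ)/def2-TZVP, 18.6 kcal/mol at ωB97X-D/def2-TZVP and 16.3 kcal/mol at ωB97M-V/def2-TZVP.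

I take each level against the level of the geometry, one by one. Going from B3LYP-D3(BJ)/def2-SVP to B3LYP-D3(BJ)/def2-TZVP//B3LYP-D3(BJ)/def2-SVP, in electronic energy in the gas phase, raises the barrier, counted from the separated molecules, by 4.4 kcal/mol. Next, going from B3LYP-D3(BJ)/def2-SVP to PBE0-D3(BJ)/def2-TZVP//B3LYP-D3(BJ)/def2-SVP, in electronic energy in the gas phase, raises the barrier, counted from the separated molecules, by 3.2 kcal/mol. And going from B3LYP-D3(BJ)/def2-SVP to ωB97X-D/def2-TZVP//B3LYP-D3(BJ)/def2-SVP, in electronic energy in the gas phase, raises the barrier, counted from the separated molecules, by 8.9 kcal/mol.

My last question about the barrier is still open. At B3LYP-D3(BJ)/def2-SVP, in electronic energy, a conductor-like polarizable continuum model of acetonitrile in place of the gas phase raises the barrier, counted from the separated molecules, by 1.5 kcal/mol. At B3LYP-D3(BJ)/def2-SVP, in electronic energy, the SMD (solvation model based on density) continuum model of acetonitrile in place of the gas phase moves the barrier, counted from the separated molecules, by 0.1 kcal/mol: the two values count as about the same.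

I repeat the check. At B3LYP-D3(BJ)/def2-SVP, in electronic energy, a conductor-like polarizable continuum model of toluene in place of the gas phase moves the barrier, counted from the separated molecules, by 0.8 kcal/mol: the two values count as about the same. At B3LYP-D3(BJ)/def2-SVP, in electronic energy, the SMD (solvation model based on density) continuum model of toluene in place of the gas phase moves the barrier, counted from the separated molecules, by 0.3 kcal/mol: the two values count as about the same.

Now I go past the saddle point to the closed ring. I find a reaction energy that comes to -14.5 kcal/mol between the minima at the two ends of the path, in electronic energy at B3LYP-D3(BJ)/def2-SVP in the gas phase. I also find a reaction energy that comes to -20.3 kcal/mol between the minima at the two ends of the path, in electronic energy at ωB97M-V/def2-TZVP//B3LYP-D3(BJ)/def2-SVP in the gas phase.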